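Start with what sits at the reacting atoms. The alkyne `CC[C:3]#[C:9]C` has an ethyl group on C3 and a methyl group on C9, with the triple bond between those two carbons; its ends carry plain alkyl groups and no heteroatom. The ylide `[CH:5]#[N+:4][CH2-:7]` is a chain of three heavy atoms, C5, N4 and C7, with the nitrogen in the middle. C5 is the terminal carbon: it bears one hydrogen and is triple-bonded to N4, which has the formal positive charge and no hydrogen. C7, the methylene end, has the formal negative charge and two hydrogens, and is single-bonded to N4. Nothing beyond hydrogen sits on the ylide's carbons. The whole step as drawn: `[CH:5]#[N+:4][CH2-:7].CC[C:3]#[C:9]C>>CC[C:3]1=[C:9](C)[CH:5]=[N:4][CH2:7]1`.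

As drawn, from left to right, this step is a 1,3-dipolar cycloaddition of a nitrile ylide to an alkyne.

Two bonds form, each between a carbon of the ylide and a carbon of the alkyne. C5-C9 forms, joining the hydrogen-bearing end of the ylide to the methyl-bearing end of the alkyne. C7-C3 forms, joining the methylene end to the ethyl-bearing end. C9-C3 drops to a double bond. The link between C5 and N4 is drawn triple on the left and double on the right, and the formal charges are gone from the drawing on the right. No atom leaves. The product `CC[C:3]1=[C:9](C)[CH:5]=[N:4][CH2:7]1` has a new five-membered ring holding one nitrogen: C3 now bears the ethyl group and C7, C9 the methyl group and C5, C5 its hydrogen, and C7 its two hydrogens.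

Counted from the separated molecules: electronic energies, gas phase, geometries from B3LYP-D3(BJ)/def2-SVP throughout. 10.0 kcal/mol at B3LYP-D3(BJ)/def2-SVP, 11.5 kcal/mol at B3LYP-D3(BJ)/def2-TZVP: this step's barrier moves by +1.5 kcal/mol between the two. Its class, 31 steps computed alike, has a median of +1.6 kcal/mol for that change, with eight of ten from +1.5 kcal/mol to +2.2 kcal/mol: this step lies at the lower edge of that span. The barrier at B3LYP-D3(BJ)/def2-SVP with the class's median added came within 0.6 kcal/mol of the barrier at B3LYP-D3(BJ)/def2-TZVP in eight of ten or more of these steps: allow for as much on a next step of the class. On this step itself 10.0 kcal/mol with the median added gives 11.6 kcal/mol, 0.1 kcal/mol from the 11.5 kcal/mol at B3LYP-D3(BJ)/def2-TZVP: within that allowance; taken as it is, the barrier at B3LYP-D3(BJ)/def2-SVP misses that at B3LYP-D3(BJ)/def2-TZVP by 1.5 kcal/mol; this step is itself among the 31 steps counted.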